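For the step `C[CH:4]=[N+:1]=[N-:5].CS[CH:7]=[CH2:2]>>CS[C@@H:7]1[C@H:4](C)[N:1]=[N:5][CH2:2]1`, which bonds change between which atoms, and how high is its barrier?

A methyl group and one hydrogen sit on C4 of `CC=[N+]=[N-]`, and a methylthio group and one hydrogen sit on C7 of `[CH2:2]=[CH:7]SC`, while C2, the other end of that double bond, is a methylene end. As drawn, from left to right, this step is a 1,3-dipolar cycloaddition of a diazo compound to an alkene.

In the diazo compound, the chain of reacting atoms runs from C4 through N1 to N5. C4 is joined to N1 by a double bond, and N1 is joined to N5 by a second double bond. The drawing places a formal positive charge on N1 and a formal negative charge on N5, which is the terminal atom of the chain. In the alkene, C7 and C2 share the double bond, and the sulfur atom is bonded to C7 and to a methyl carbon.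

The labels pair the two ends of the diazo chain with the two alkene carbons. Two bonds form. The new bond C4-C7 joins the methyl-bearing carbon of the diazo compound to the carbon that carries sulfur. The new bond N5-C2 joins the terminal nitrogen to the methylene end. C4-N1 drops to a single bond, and C7-C2 drops to a single bond.

The product `CS[C@H:7]1[CH2:2][N:5]=[N:1][C@H:4]1C` is a neutral ring of five atoms, with a double bond between N1 and N5, drawn double in the diazo compound as well. C4 now bears its methyl group, one hydrogen, N1 and C7, and C7 bears its methylthio group, one hydrogen, C4 and C2. C4 and C7 are stereocentres, each drawn with a defined configuration.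

Geometries from B3LYP-D3(BJ)/def2-SVP; on them electronic energies in the gas phase, barriers from the separated molecules. This step's barrier is 13.4 kcal/mol at B3LYP-D3(BJ)/def2-SVP and 17.5 kcal/mol at ωB97M-V/def2-TZVP: it moves by +4.1 kcal/mol. That move has a median of +4.0 kcal/mol in its class (633 steps computed alike) and runs from +3.2 kcal/mol to +5.8 kcal/mol in eight of ten: this step lies inside that span. What to allow for on a next step of this class computed alike: 1.8 kcal/mol around the barrier at B3LYP-D3(BJ)/def2-SVP with the class's median added, as in eight of ten or more of these steps. Tried on this step: 17.4 kcal/mol expected, 17.5 kcal/mol found at ωB97M-V/def2-TZVP: off by 0.1 kcal/mol, inside the allowance.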